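I start with what is drawn. The reactant is `[H]/N=[C:7](/C(C)C)[CH2:3][C:5](=[O:6])[NH:1]C`. C7 is an imine carbon. It carries an isopropyl group, the imine nitrogen with its hydrogen, and the methylene C3. C3 is joined to the carbonyl carbon C5. C5 bears O6 and the amide nitrogen N1. N1 carries a methyl group and a hydrogen. The products are `[H]/N=[C:7](/C(C)C)[NH:1]C` and `[O:6]=[C:5]=[CH2:3]`.

Now the bonds. N1-C7 forms. C3-C7 breaks. N1-C5 breaks. The fragment of C3, C5 and O6 leaves as ketene. N1 ends up on C7. The reacting atoms N1, C5, C3 and C7 make a ring of four atoms at the transition state.

What would one expect with only the structures in hand? The forecaster reasoned that a four-center shift expelling ketene should be costly. It reasoned that an amide and a carbon-carbon single bond would be traded for a cumulated product, so the barrier should be high. The forecaster pictured the nitrogen lone pair adding to the imine carbon as the opening move. It expected C3-C7 to stretch only once the new bond to nitrogen was there. The forecaster inferred that an addition phase would give way to a fragmentation phase, two stages over a single saddle point. The forecaster argued that the saddle point should carry much of the forming ketene, so it should come late.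

I commit to conventions and then walk the path. For the energies, unless something else is named, an energy here is an electronic energy at B3LYP-D3(BJ)/def2-SVP in the gas phase, and a barrier is counted from the minimum at the reactant end of the path. For the bonds, by bond order is meant the Wiberg bond order in the IAO basis, by charge the IAO charge.

I look at the three ring bonds on the way up. 24% into the stretch of the path in which the bonds change, the electronic energy at B3LYP-D3(BJ)/def2-SVP in the gas phase stands at 64.3 kcal/mol above the minimum at the reactant end of the path; N1-C7 is 1.99 Å long (bond order 0.26), C3-C7 is 2.02 Å long (0.63), N1-C5 is 1.46 Å long (0.95).

Where is the top? In the calculation, the transition state comes at 36% of the stretch of the path in which the bonds change. The height there is a barrier of 72.3 kcal/mol in electronic energy above the minimum at the reactant end of the path at B3LYP-D3(BJ)/def2-SVP in the gas phase. A single-point energy on the same geometry gives a barrier of 76.3 kcal/mol in electronic energy above the minimum at the reactant end of the path at ωB97M-V/def2-TZVP//B3LYP-D3(BJ)/def2-SVP in the gas phase. On the height, the blind forecast of 47.0 kcal/mol for the barrier in electronic energy above the minimum at the reactant end of the path at B3LYP-D3(BJ)/def2-SVP in the gas phase was 25.3 kcal/mol too low.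

Which bond has come how far at the top? At the transition state, N1-C7 is less advanced than C3-C7. Against the amide bond, at the transition state, C3-C7 is further along than N1-C5. As to the position of the saddle point, the blind forecast that the transition state would be late does not hold: judged by how far the bond changes have come, the transition state is central.

Next I ask about the sequence of the two breaking bonds. The computed path shows that along the path C3-C7 changes before N1-C5. The midpoints are these: C3-C7 is half changed at 30% of the stretch of the path in which the bonds change, and N1-C5 is half changed at 57% of that stretch. For the new bond, N1-C7 is half changed at 38% of that stretch. Regarding the new bond and the carbon-carbon bond, the blind forecast that N1-C7 would change before C3-C7 along the path is one that the numbers lean against: they put C3-C7 ahead, though not by enough on every measure for a firm call.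

Now the product end. I look at how the ketene fragment stands relative to N1 and C7. 99% into the stretch of the path in which the bonds change, the electronic energy at B3LYP-D3(BJ)/def2-SVP in the gas phase stands at 37.3 kcal/mol above the minimum at the reactant end of the path; N1-C7 is 1.41 Å long (bond order 1.10), C3-C7 is 3.03 Å long (0.00), N1-C5 is 2.37 Å long (0.12).

One question remains, the shape of the path. The blind forecast that the path would run in two stages does not hold: the path runs in one stage.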